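Notes to self on one step, drawn with its labels: `CC(C)(C)O/[C:1](=[CH:7]/[CH:6]=[N:2]/C)[CH3:9]>>CC(C)(C)O[C:1](/[CH:7]=[CH:6]\[NH:2]C)=[CH2:9]`.

The forecaster's first thought on seeing these structures was that the hydrogen would bridge the two ends of a conjugated chain while its double bonds would reorganize in concert.

As drawn, from left to right, this step is a [1,5] sigmatropic shift of hydrogen from a methyl group, cis to the imine carbon and facing the lone pair of nitrogen, to the nitrogen of a 1-azadiene, giving a dienamine.

Reading the drawing slowly, on the left: C1 carries the tert-butoxy group and the methyl carbon C9, and it is doubly bonded to C7. C7 is singly bonded to C6, and C6 is doubly bonded to N2, which also carries a methyl group. That makes a row of five atoms: C9, C1, C7, C6, N2. On the right, N2 bears the former H9 next to its methyl group, C9 has become a methylene end, and the tert-butoxy group is still on C1. One bond forms, H9-N2, and one breaks, H9-C9. Around the chain the drawing shows the rest: C9-C1 rises to a double bond, C7-C6 rises to a double bond, C1-C7 drops to a single bond and C6-N2 drops to a single bond.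

The forecaster reasoned that the hydrogen would have to sit roughly symmetrically between carbon and nitrogen in a cyclic transition state. It argued that the rehybridizing of C9 should add to the cost of that arrangement. The forecaster thought that nitrogen as the accepting end would help somewhat compared with an all-carbon chain, since the polar character of the imine should stabilize the bridging hydrogen. It reasoned as well that the alkoxy group on C1 would donate into the chain and make the methyl hydrogens slightly more acidic at the transition state. The forecaster judged that the conjugation of the oxygen with the chain would be partly traded for that of the nitrogen, and that the transition state should be roughly central. It expected the carbon-hydrogen distance to stretch beyond the nitrogen-hydrogen distance, since the hydrogen should sit closer to the more electronegative acceptor. The forecaster guessed one figure for the barrier and one for each of the two distances.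

Now the calculation, one quantity at a time. The path runs in one stage.

Distances open the account. For the bond that breaks, the calculation has H9-C9 measuring 1.10 Å at the reactant end of the path and then H9-C9 measuring 1.42 Å at the transition state. The forecast of 1.40 Å for H9-C9 was 0.02 Å too short, which counts as a hit.

Over on the nitrogen side, the optimised saddle structure has H9-N2 measuring 1.30 Å. The forecast of 1.32 Å for H9-N2 was 0.02 Å too long, which counts as a hit. The computed path closes with H9-N2 measuring 1.02 Å at the product end of the path.

Then the electronic side of the same structures. Here by bond order is meant the Wiberg bond order in the IAO basis, by charge the IAO charge, at B3LYP-D3(BJ)/def2-SVP. The two bonds at the hydrogen carry a bond order of 0.46 for H9-N2 at the transition state and a bond order of 0.43 for H9-C9. The two end bonds of the chain carry a bond order of 1.29 for C9-C1 and a bond order of 1.53 for C6-N2. Its two inner bonds carry a bond order of 1.36 for C7-C6 and a bond order of 1.35 for C1-C7.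

Charges, atom by atom, each with its partner value from the start of the path. The calculation has H9 with a charge of 0.16 e at the reactant end of the path, then H9 with a charge of 0.22 e at the transition state. On the carbon there is C9 with a charge of -0.40 e at the reactant end of the path, then C9 with a charge of -0.50 e at the transition state. On the nitrogen there is N2 with a charge of -0.31 e at the reactant end of the path, then N2 with a charge of -0.28 e at the transition state.

How far have the two bonds at the hydrogen come? H9-N2 has made 52% of its change in bond order, and H9-C9 has made 55% of its change in bond order. The two forming and breaking bonds have made 54% of their change in bond order on average, with a synchronicity of 0.97 at the transition state. At the transition state, H9-C9 and H9-N2 are about equally far along. The blind forecast that the transition state would be central holds: the saddle point is central.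

Now the energies. Energies are given in free energy (low modes after Grimme, 1 atm) at ωB97X-D/def2-TZVP//B3LYP-D3(BJ)/def2-SVP in the gas phase and a barrier is counted from the minimum at the reactant end of the path, unless something else is named. The step as a whole comes with a reaction energy of 5.1 kcal/mol in free energy (low modes after Grimme, 1 atm) between the minima at the two ends of the path at ωB97X-D/def2-TZVP//B3LYP-D3(BJ)/def2-SVP in the gas phase.

Next, the surrounding medium. The barrier, counted from the reactant at its lowest located minimum, rises by 1.2 kcal/mol on the way from the gas phase into a conductor-like polarizable continuum model of acetonitrile, at B3LYP-D3(BJ)/def2-SVP, in electronic energy. The barrier, counted from the reactant at its lowest located minimum, moves by 0.7 kcal/mol on the way from the gas phase into a conductor-like polarizable continuum model of toluene, at B3LYP-D3(BJ)/def2-SVP, in electronic energy: the two values count as about the same.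

For the climb itself in the calculation, level after level on the same structures (the saddle point and the minima on both sides, from B3LYP-D3(BJ)/def2-SVP), the barrier in free energy (low modes after Grimme, 1 atm) above the minimum at the reactant end of the path in the gas phase reads 22.7 kcal/mol at B3LYP-D3(BJ)/def2-SVP, 24.3 kcal/mol at B3LYP-D3(BJ)/def2-TZVP, 26.1 kcal/mol at M06-2X/def2-TZVP, 20.8 kcal/mol at PBE0-D3(BJ)/def2-SVP and 25.6 kcal/mol at ωB97X-D/def2-TZVP. The blind forecast of 33.0 kcal/mol for the barrier in free energy (low modes after Grimme, 1 atm) above the minimum at the reactant end of the path at ωB97X-D/def2-TZVP//B3LYP-D3(BJ)/def2-SVP in the gas phase was 7.4 kcal/mol too high.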